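In `O=S(=O)(Nc1n[c:5](cc(OC)n1)[Cl:4])c1ccc(cc1)F.C1CC[NH:7]C1>>n1c(NS(=O)(=O)c2ccc(F)cc2)n[c:5]([NH+:7]2CCCC2)cc1OC.[Cl-:4]` one bond has to be made, C5-N7, and one has to be broken, C5-Cl4. As drawn, the step is an attack of a neutral amine on a chlorine-bearing heteroaryl carbon.

What do the structures offer? The substrate has a six-membered ring with two nitrogen atoms, and that ring also carries a methoxy group and a nitrogen bearing the fluorophenyl sulfonyl group. C5 is the ring carbon that bears Cl4, and it stands next to a ring nitrogen. The pyrrolidine is a ring of five atoms. Its nitrogen, N7, bears one hydrogen. On the product side N7 is bonded to C5, bears a formal positive charge and keeps its hydrogen, and Cl4 stands as a chloride anion.

How high is the barrier of this step? Is that one number or several? What does the kind of energy do to it, and what does the choice of zero do?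

The height needs a convention: barriers start from the separate molecules, as gas-phase electronic energy, where nothing else is named. Energies and geometries are those of OrbMol v2 (a neural network potential). For the attack of N7 on C5 the calculation gives a 10.9 kcal/mol barrier, in electronic energy, above the separate molecules. The barrier rests on a single starting conformer.

What happens when the bare electronic energy gives way to free energy? The treatment of low modes after Grimme places each vibration's entropy between that of a harmonic oscillator and that of a free rotor, nearer the rotor the softer the vibration, while zero-point energy and enthalpy stay harmonic. In free energy (298 K and 1 atm, low modes after Grimme), the barrier counted from the isolated molecules stands 15.2 kcal/mol higher than in electronic energy. The saddle point then stands at a 26.1 kcal/mol barrier, in free energy, above the separated molecules.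

From where is the count made? Two partners offer two zeros, the molecules apart and the pair that they form. Counting from the complex of the two partners instead of the isolated molecules puts 9.1 kcal/mol on the electronic barrier. The step then shows a 20.0 kcal/mol barrier, in electronic energy, above the complex of the two partners. The free-energy counterpart is a 21.8 kcal/mol barrier, in free energy, above the complex of the two partners.

Where does the step lead? It has a reaction energy of 4.9 kcal/mol, in electronic energy, from start to end of the path, with the products together as an ion pair (from the complex, not from the separated molecules). The potential was built to copy ωB97M-V with def2-TZVPD. To agree with DFT on like steps, the energy of the saddle point was lowered by three tenths of a kcal/mol.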